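Note to self, start with the groups around the reacting atoms in `COC(=O)[C:1](/[CH:5]=[CH:2]\[CH:7]=[CH:3]\C)=[C:4]=O>>COC(=O)[C:1]1=[CH:5][CH:2]=[CH:7][C@@H:3](C)[C:4]1=O`. C4 is the central carbon of the ketene: it is double-bonded to its oxygen and to C1, and it bears nothing else. Its neighbour C1 carries the methyl ester group and the unsaturated chain. C3 is the other end of that chain, with a methyl group and one hydrogen on it, and it is double-bonded to C7. Along the chain, C1 is bonded to C5, C5 is double-bonded to C2, and C2 is bonded to C7; each of C5, C2 and C7 bears one hydrogen. As drawn, from left to right, this step is a six-electron ring closure of a dienylketene to a cyclohexa-2,4-dienone. C4-C3 forms. C4-C1 drops to a single bond, C1-C5 rises to a double bond, C5-C2 drops to a single bond, C2-C7 rises to a double bond, and C7-C3 drops to a single bond. The product has a new six-membered carbon ring. C4 is now a ring ketone carbon bonded to C1 and C3, and C3 is now a saturated stereocentre bearing the methyl group and one hydrogen. On geometries from B3LYP-D3(BJ)/def2-SVP throughout: electronic energies in the gas phase, with barriers from the reactant at its lowest located minimum. Between B3LYP-D3(BJ)/def2-SVP and B3LYP-D3(BJ)/def2-TZVP this step's barrier moves by +1.6 kcal/mol: from 9.8 kcal/mol to 11.4 kcal/mol. Among the 115 steps of its class computed alike the median move is +1.3 kcal/mol; between +0.9 kcal/mol and +1.8 kcal/mol lie eight of ten: this step lies inside that span. Take the barrier at B3LYP-D3(BJ)/def2-SVP of a next step computed alike and add the median of its class; the barrier at B3LYP-D3(BJ)/def2-TZVP should lie within 0.5 kcal/mol of that: eight of ten or more of the counted steps lay inside. Taken as it is, this step's barrier at B3LYP-D3(BJ)/def2-SVP misses the one at B3LYP-D3(BJ)/def2-TZVP by 1.6 kcal/mol; the class's median added gives a sum of 11.1 kcal/mol, 0.3 kcal/mol away: within the allowance. None of the 115 steps counted is this step.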